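`C/C(O)=[C:8](/O)[CH:2](C)[C-:1]=[NH2+:9]`

At the saddle point the reacting atoms C1, C2 and C8 form a ring of three atoms, and every bond that changes in this step touches that ring. The reactant `C/C(O)=[C:8](/O)[CH:2](C)[C-:1]=[NH2+:9]` carries C8, one end of a dihydroxy-substituted double bond, on the methyl-bearing carbon C2. Next to C2 stands C1, drawn with a negative formal charge and a double bond to the positively charged nitrogen N9. In the product `C/C(O)=[C:8](O)\[C:1]([NH2:9])=[CH:2]\C` the carbon C8 is attached to C1. The change is thus a shift of the whole alkenyl group from one carbon to its neighbour: C8-C1 forms and C8-C2 breaks. Along with it, C1-N9 drops to a single bond, which leaves N9 as an uncharged amino group, and C1-C2 rises to a double bond. Both formal charges of the reactant are absent from the drawn product. The full step reads `C/C(O)=[C:8](/O)[CH:2](C)[C-:1]=[NH2+:9]>>C/C(O)=[C:8](O)\[C:1]([NH2:9])=[CH:2]\C`.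

The saddle point and the minima on its two sides were optimised at B3LYP-D3(BJ)/def2-SVP, and the other levels are single points on those geometries. How high is the climb to the three-membered ring, and by how much does the number move when the level is changed? As a convention for the energies, what follows is electronic energy at B3LYP-D3(BJ)/def2-SVP in the gas phase wherever nothing else is named, with each barrier counted from the minimum at the reactant end of the path.

The shifts come ahead of the barriers themselves. The dispersion term is taken up at the start: at B3LYP-D3(BJ)/def2-SVP, in electronic energy, the D3(BJ) dispersion term moves the barrier, counted from the minimum at the reactant end of the path, by 0.6 kcal/mol, which counts as about the same. For the next level the calculation shows that going from B3LYP-D3(BJ)/def2-SVP to M06-2X/def2-TZVP//B3LYP-D3(BJ)/def2-SVP, in electronic energy in the gas phase, raises the barrier, counted from the minimum at the reactant end of the path, by 1.5 kcal/mol. For the remaining level it shows that going from B3LYP-D3(BJ)/def2-SVP to ωB97M-V/def2-TZVP//B3LYP-D3(BJ)/def2-SVP, in electronic energy in the gas phase, raises the barrier, counted from the minimum at the reactant end of the path, by 4.2 kcal/mol.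

Set side by side in the same order of levels, the calculation gives the barriers as follows: with the saddle point and the minima on both sides kept as optimised at B3LYP-D3(BJ)/def2-SVP, the barrier in electronic energy above the minimum at the reactant end of the path in the gas phase comes to 20.0 kcal/mol at B3LYP-D3(BJ)/def2-SVP, 20.5 kcal/mol at B3LYP/def2-SVP, 21.5 kcal/mol at M06-2X/def2-TZVP and 24.2 kcal/mol at ωB97M-V/def2-TZVP.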